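You asked: how high is the barrier of this step, and which of its several numbers deserves that name?

Let us start with what is drawn, `c1ccc(C[C:4]2=[CH:1][CH:9]=[CH:7][C@@H:6]2[SiH3:8])cc1>>c1ccc(C[C@:4]2([SiH3:8])[CH:6]=[CH:7][CH:9]=[CH:1]2)cc1`. The silyl group sits on the ring carbon C6, and the benzyl group sits on its neighbour C4 in the five-membered ring. The other ring carbons, C1, C9 and C7, carry hydrogen alone. On the right of the arrow, C4 carries both silyl and benzyl. Si8-C4 forms and Si8-C6 breaks. C6-C7 rises to a double bond, and C1-C9 rises to a double bond. C4-C1 drops to a single bond, and C9-C7 drops to a single bond.

The step drawn here, read from left to right, is a [1,5]-sigmatropic shift of a silyl group around a cyclopentadiene ring.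

Before any number, think about what the structures alone might suggest. The forecaster reasoned that the large, diffuse valence orbitals of silicon would let it bridge C6 and C4 at once. It thought the new quaternary centre at C4 would push the barrier up slightly. For the step as a whole, the forecaster argued that the silyl group would sit on a saturated ring carbon on both sides and that its preference would cancel. It reasoned that the benzyl group would stabilise the double bond at C4 more than it would stabilise one from a saturated neighbour. It judged that the quaternary carbon would cost energy too, and it expected the product to lie above the reactant.

Now we can take the numbers slowly, one kind of energy at a time. Energies are given in electronic energy at ωB97M-V/def2-TZVP//B3LYP-D3(BJ)/def2-SVP in the gas phase, unless something else is named, and a barrier is counted from the reactant at its lowest located minimum. For the saddle point, the calculation finds a 14.1 kcal/mol barrier in electronic energy above the reactant at its lowest located minimum at ωB97M-V/def2-TZVP//B3LYP-D3(BJ)/def2-SVP in the gas phase. The blind forecast of 15.0 kcal/mol for the barrier in electronic energy above the reactant at its lowest located minimum at ωB97M-V/def2-TZVP//B3LYP-D3(BJ)/def2-SVP in the gas phase lies 0.9 kcal/mol over the calculated value and counts as a hit.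

Zero-point energy is the vibrational energy that a molecule keeps even in its lowest vibrational state. With that term included, the step has a 14.1 kcal/mol barrier in electronic energy with zero-point energy above the reactant at its lowest located minimum at ωB97M-V/def2-TZVP//B3LYP-D3(BJ)/def2-SVP in the gas phase. Enthalpy comes next, with a 13.5 kcal/mol barrier in enthalpy above the reactant at its lowest located minimum at ωB97M-V/def2-TZVP//B3LYP-D3(BJ)/def2-SVP in the gas phase. Free energy then brings a 15.5 kcal/mol barrier in free energy (harmonic, 1 atm) above the reactant at its lowest located minimum at ωB97M-V/def2-TZVP//B3LYP-D3(BJ)/def2-SVP in the gas phase. Going from electronic energy to free energy (harmonic, 1 atm) at B3LYP-D3(BJ)/def2-SVP in the gas phase raises the barrier, counted from the reactant at its lowest located minimum, by 1.4 kcal/mol. A separate treatment of the low modes brings a 15.0 kcal/mol barrier in free energy (low modes after Grimme, 1 atm) above the reactant at its lowest located minimum at ωB97M-V/def2-TZVP//B3LYP-D3(BJ)/def2-SVP in the gas phase. The standard state is the final choice, and with it we reach a 15.0 kcal/mol barrier in free energy (low modes after Grimme, 1 M) above the reactant at its lowest located minimum at ωB97M-V/def2-TZVP//B3LYP-D3(BJ)/def2-SVP in the gas phase. The harmonic counterpart is a 15.5 kcal/mol barrier in free energy (harmonic, 1 M) above the reactant at its lowest located minimum at ωB97M-V/def2-TZVP//B3LYP-D3(BJ)/def2-SVP in the gas phase.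

There remains the question of where the count starts. Taken from the end of the path itself, the figure is a 14.1 kcal/mol barrier in electronic energy above the minimum at the reactant end of the path at ωB97M-V/def2-TZVP//B3LYP-D3(BJ)/def2-SVP in the gas phase.

Finally, look at where the step leads. The step has a reaction energy of 3.6 kcal/mol in electronic energy between the minima at the two ends of the path at ωB97M-V/def2-TZVP//B3LYP-D3(BJ)/def2-SVP in the gas phase. The two sides show a reaction energy of 3.6 kcal/mol in electronic energy between the separate, relaxed molecules of the two sides at ωB97M-V/def2-TZVP//B3LYP-D3(BJ)/def2-SVP in the gas phase. The path also shows a reaction energy of 3.8 kcal/mol in electronic energy between the minima at the two ends of the path at B3LYP-D3(BJ)/def2-SVP in the gas phase. The blind forecast of 2.0 kcal/mol for the reaction energy in electronic energy between the separate, relaxed molecules of the two sides at ωB97M-V/def2-TZVP//B3LYP-D3(BJ)/def2-SVP in the gas phase lies 1.6 kcal/mol under the calculated value and counts as a hit.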